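`[CH2:2]=[CH:4][CH:6]=[CH2:7].C1CC1[CH:5]=[O:3]>>C1CC1[C@@H:5]1[CH2:2][CH:4]=[CH:6][CH2:7][O:3]1`

`FC(F)(F)/[CH:2]=[CH:4]/[CH:6]=[CH2:7].C1CC1[CH:5]=[O:3]>>FC(F)(F)[C@@H:2]1[CH:4]=[CH:6][CH2:7][O:3][C@@H:5]1C1CC1`

One class holds both reactions shown: taken from left to right as drawn, either one is a hetero-Diels-Alder reaction of a diene with a heterodienophile.

The hydrogen member and the trifluoromethyl member share one left-hand partner, cyclopropanecarbaldehyde, whose carbonyl carbon is C5 and whose oxygen is O3, and both pair it with a diene whose carbon chain runs C2, C4, C6, C7. The right-hand side of each reaction is a single molecule with a ring of six atoms, in the sequence C2, C4, C6, C7, O3, C5, and the cyclopropyl group on C5. Two bonds stand on the right-hand side of both that the left-hand side lacks: C2-C5 and C7-O3. In both, C2-C4 drops to a single bond, C6-C7 drops to a single bond, and C5-O3 drops to a single bond, while C4-C6 rises to a double bond. The members differ at one position, C2. In the hydrogen member C2 is a methylene end of the diene and then a ring methylene. In the trifluoromethyl member C2 carries the trifluoromethyl group in place of one hydrogen. On the left-hand side the group sits on C2, an atom whose bonds change, at the diene end opposite C7. On the right-hand side it sits on the ring atom C2, next to C5 and C4, and further off from C7 and O3.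

Neither the level nor the medium changes: each number is a reaction energy at B3LYP-D3(BJ)/def2-SVP in the gas phase; structures are not part of the comparison: reactants and products are those of B3LYP-D3(BJ)/def2-SVP, and so are the harmonic frequencies; two reaction energies within 1.0 kcal/mol of each other are too close to call; otherwise the more negative one is named as the lower; right-hand side less left-hand side, taken between the separate, relaxed molecules of the two sides: that is either member's reaction energy; the conditions behind a free energy are an ideal gas at 1 atm for each molecule, and 298.15 K; where two molecules become one, the free motion of two is traded for vibration in one, and the entropy so lost puts the reaction energy in free energy above the electronic one.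

In electronic energy the hydrogen member shows a reaction energy of -22.6 kcal/mol, the trifluoromethyl member one of -23.2 kcal/mol: too close to call, the difference being 0.6 kcal/mol.

The hydrogen member has a reaction energy of -4.5 kcal/mol in free energy, the trifluoromethyl member one of -3.3 kcal/mol; the difference comes to 1.2 kcal/mol, and the lower value belongs to the hydrogen member.

Subtracting the hydrogen member's reaction energy from the trifluoromethyl member's gives the energy of a formal exchange: the trifluoromethyl member's reaction forwards, the hydrogen member's backwards.

The hydrogen member's reaction energy shifts by +18.1 kcal/mol between electronic energy and free energy; the trifluoromethyl member's shifts by +19.9 kcal/mol; the difference was -0.6 kcal/mol and becomes +1.2 kcal/mol: a change of 1.8 kcal/mol.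

Within the class (479 counted pairs from 470 reactions), one reaction energy shifts by 18.9 kcal/mol and a pair's difference by 0.3 kcal/mol (median sizes); in eight pairs out of ten the difference changes by 0.7 kcal/mol at most; for the 337 pairs that can be ranked in electronic energy, the ranking in free energy is the same in 317, reversed in none and too close to call in 20; this pair is one of the pairs counted for the class.

If a further pair from the class is to be judged, the difference in electronic energy serves as the estimate in free energy, to within 0.7 kcal/mol eight times out of ten; of the 337 ranked pairs the ranking survives in 317; for a single reaction energy the median shift is 18.9 kcal/mol: at least twice a difference's 0.3 kcal/mol; agreement between the two settings is counted; the accuracy of the harmonic treatment is a separate matter.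

This pair: a change of 1.8 kcal/mol in the difference, outside the 0.7 kcal/mol that covers eight pairs in ten; and a ranking is possible in free energy (the hydrogen member lower) but not in electronic energy.

How often such an estimate holds was counted on some computed cases of the class; for further cases it may hold less often.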